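On seeing `C[C:2](=[O:5])C(O)C[CH:4](C)N` drawn beside `C[C:4]1(N)CC(O)[C:2]1(C)[OH:5]`, the forecaster thought of a single event in which a saturated carbon-hydrogen bond adds across a ketone. The drawn structures fix what has to happen. H4 sits on C4, a carbon that also carries a methyl group and an amino group. C2 is the carbonyl carbon, bonded to O5, to a methyl group and to the carbon that bears the hydroxyl group. In the step the C4-H4 bond breaks, the O5-H4 bond forms, and the C4-C2 bond forms. The product contains a four-membered carbon ring, and O5 ends as a hydroxyl oxygen.

The forecaster reasoned that the amino group and the methyl group on C4 should help that carbon to give up H4 with its electrons. It reasoned that the carbonyl group should accept the hydrogen readily enough, so that the transfer of H4 would be the easier part of the event. The joining of the two carbons was expected to be the costly part. The forecaster argued that this bond would enjoy nothing of the help that an alkene partner lends in related additions, and that it would have to be made between two carbons that end with four substituents each. The forecaster assumed that a medium without solvent would give no support to any separation of charge. From these thoughts the forecaster concluded that the barrier should be high. It pictured H4 roughly midway on its way to oxygen, and it expected the new carbon-carbon contact to be still long at the saddle point. Weighing a hydrogen transfer that should run further against a ring closure that should trail it, the forecaster judged that the transition state would be central overall.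

The geometry comes before the energy. In the optimised saddle point the reacting atoms C4, H4, O5 and C2 make up a ring of four atoms. The ring-closing contact appears there as a C4-C2 distance of 2.03 Å at the transition state, to be set beside a C4-C2 distance of 1.59 Å at the product end of the path. The blind forecast of 2.10 Å for C4-C2 at the transition state came out 0.07 Å too long, which counts as a hit. The hydrogen is found with an O5-H4 distance of 1.30 Å, and the finished hydroxyl group has an O5-H4 distance of 0.97 Å at the product end of the path. On this second length, the blind forecast of 1.30 Å for O5-H4 at the transition state came out exactly right, which counts as a hit. The bond that H4 leaves shows a C4-H4 distance of 1.11 Å at the reactant end of the path and a C4-H4 distance of 1.52 Å at the transition state.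

How far each bond has come is a matter of bond orders; charges are IAO charges and bond orders are Wiberg bond orders in the IAO basis, at B3LYP-D3(BJ)/def2-SVP. For the bond being given up, C4-H4 stands at 79% of its change in bond order at the transition state. For the two bonds being made, C4-C2 stands at 43% of its change in bond order, and O5-H4 stands at 33% of its change in bond order. On average the three forming and breaking bonds stand at 52% of their change in bond order. Along the path the bonds change in one stage. As to the place of the saddle point between the two ends, the blind forecast that the transition state would be central holds: the transition state is central.

What remains is the height of the climb, and a convention is needed for it: unless something else is named, an energy here is an electronic energy at ωB97M-V/def2-TZVP on geometries from B3LYP-D3(BJ)/def2-SVP in the gas phase, and a barrier is counted from the minimum at the reactant end of the path. Two other functionals serve as a check on the same geometries, one yielding an 84.3 kcal/mol barrier in electronic energy above the minimum at the reactant end of the path at B3LYP-D3(BJ)/def2-SVP in the gas phase and the other an 85.2 kcal/mol barrier in electronic energy above the minimum at the reactant end of the path at M06-2X/def2-TZVP//B3LYP-D3(BJ)/def2-SVP in the gas phase. The product side is described by a reaction energy in electronic energy between the minima at the two ends of the path at ωB97M-V/def2-TZVP//B3LYP-D3(BJ)/def2-SVP in the gas phase that comes to 12.2 kcal/mol. The reference functional returns an 85.0 kcal/mol barrier in electronic energy above the minimum at the reactant end of the path at ωB97M-V/def2-TZVP//B3LYP-D3(BJ)/def2-SVP in the gas phase. Against that figure, the blind forecast of 62.0 kcal/mol for the barrier in electronic energy above the minimum at the reactant end of the path at ωB97M-V/def2-TZVP//B3LYP-D3(BJ)/def2-SVP in the gas phase came out 23.0 kcal/mol too low.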